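The 1,3-dioxolan-2-yl member: `[BH3-:8][NH3+:6].C[C:4](CC1OCCO1)=[O:3]>>[BH2:8][NH2:6].C[C@@H:4](CC1OCCO1)[OH:3]`. The cyclopropyl member: `[BH3-:8][NH3+:6].C[C:4](CC1CC1)=[O:3]>>[BH2:8][NH2:6].C[C@@H:4](CC1CC1)[OH:3]`. One class holds both reactions shown: taken from left to right as drawn, either one is a transfer of two hydrogens from an amine borane to a carbonyl group.

The single change between the two structures is one group: the 1,3-dioxolan-2-yl member carries a 1,3-dioxolan-2-yl group where the cyclopropyl member carries a cyclopropyl group. The 1,3-dioxolan-2-yl group is a five-membered ring of three carbons and two oxygens, attached through the carbon that lies between the two oxygens; the cyclopropyl group is a three-membered ring of carbons. On the left-hand side of each reaction stand two molecules: the amine borane, whose boron B8 carries three hydrogens and a formal negative charge and whose nitrogen N6 carries three hydrogens and a formal positive charge, and a ketone, whose carbonyl carbon C4 is doubly bonded to O3 and bears a methyl group and a methylene group. On the right-hand side stand two molecules again: an uncharged compound with two hydrogens on B8 and two on N6, and a secondary alcohol. The right-hand side has two new bonds, H8-C4 and H6-O3. B8-H8 and H6-N6 are gone, and C4-O3 drops to a single bond. On both sides the changed group sits on the methylene carbon, further off from the atoms whose bonds change: one carbon separates it from C4.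

Either member's reaction energy is a difference between the separate, relaxed molecules of the two sides: right-hand side less left-hand side; the same structures, those optimised in the gas phase, are used in both media; which member has the lower, that is the more negative, reaction energy is said only for differences above 1.0 kcal/mol; the four reaction energies are electronic energies, computed at B3LYP-D3(BJ)/def2-SVP. The 1,3-dioxolan-2-yl member's reaction energy in the gas phase amounts to -21.0 kcal/mol, the cyclopropyl member's to -18.2 kcal/mol; the two differ by 2.8 kcal/mol, with the 1,3-dioxolan-2-yl member the lower. The 1,3-dioxolan-2-yl member has a reaction energy of -14.6 kcal/mol in a conductor-like polarizable continuum model of toluene, the cyclopropyl member one of -11.8 kcal/mol: a difference of 2.8 kcal/mol, and the 1,3-dioxolan-2-yl member lies lower. Subtracting the 1,3-dioxolan-2-yl member's reaction energy from the cyclopropyl member's gives the energy of a formal exchange: the cyclopropyl member's reaction forwards, the 1,3-dioxolan-2-yl member's backwards. Putting the conductor-like model of toluene in place of the gas phase shifts the 1,3-dioxolan-2-yl member's reaction energy by +6.4 kcal/mol and the cyclopropyl member's by +6.4 kcal/mol; the difference is +2.8 kcal/mol both times: unchanged to the tenth. From 255 reactions of this class 275 pairs were formed and counted: this change of medium shifts a reaction energy by 5.8 kcal/mol and the difference within a pair by 0.4 kcal/mol, median sizes; in eight pairs out of ten the difference changes by at most 0.7 kcal/mol; a lower member is named in the gas phase in 200 pairs; in the conductor-like model of toluene that member stays lower in 192, gives way in none, and the call is too close in 8; the pairs counted for the class include this pair. In the case of one more pair from this class, the difference in the conductor-like model of toluene can be put equal to the one in the gas phase, a rule that is off by 0.7 kcal/mol or less eight times out of ten; of the 200 ranked pairs the ranking survives in 192; for a single reaction energy the median shift is 5.8 kcal/mol: at least twice a difference's 0.4 kcal/mol; whether the continuum model is right in itself, these counts do not say. The rule holds exactly here: the difference is the same to the tenth at both settings; the ranking is the same both times: the 1,3-dioxolan-2-yl member lies lower in the gas phase and in the conductor-like model of toluene.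

How often such an estimate holds was counted on some computed cases of the class; for further cases it may hold less often.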